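Bonds to make in `[CH:3]#[N+:4][NH-:9].CCOC(=O)[C:5]#[CH:6]>>CCOC(=O)[c:5]1[cH:3][n:4][nH:9][cH:6]1`: C3-C5 and N9-C6, with none marked to break outright, while C3-N4 and C5-C6 each drop to a double bond. The step drawn here, read from left to right, is a 1,3-dipolar cycloaddition of a nitrile imine to an alkyne. The nitrile imine here is the bare parent: C3 carries one hydrogen and is triply bonded to N4, N4 bears the formal plus charge and a single bond to N9, and N9 bears the formal minus charge and one hydrogen. Beyond those two hydrogens, this molecule has no substituent. The alkyne is ethyl propiolate, with C5 and C6 joined by the triple bond. C5 carries the ethyl ester group through its carbonyl carbon, and C6 is the terminal carbon with one hydrogen. The two alkyne carbons are therefore different, and the product as drawn says which goes where: C3 bonds to the ester-bearing C5, and N9 bonds to the terminal C6. N4-N9 is drawn as a single bond on both sides of the arrow. At the saddle point the reacting atoms C3, N4, N9, C6 and C5 form a ring of five atoms. New in the product is a neutral five-membered ring, a pyrazole, with the formal charges of the nitrile imine gone: C5 holds the ester group, C3 and C6 hold one hydrogen each, N9 holds its hydrogen and N4 holds none. The geometries come from B3LYP-D3(BJ)/def2-SVP; the barriers, electronic energies in the gas phase, count from the separated molecules. This step's barrier reads 6.1 kcal/mol at M06-2X/def2-TZVP and 5.1 kcal/mol at ωB97M-V/def2-TZVP, a move by -1.0 kcal/mol. The 103 steps of its class computed alike show -1.5 kcal/mol in the median for that change, eight of ten between -2.1 kcal/mol and -1.1 kcal/mol: this step lies over the upper end of that span. What to allow for on a next step of this class computed alike: 0.6 kcal/mol around the barrier at M06-2X/def2-TZVP with the class's median added, as in eight of ten or more of these steps. For this step too the sum came within the allowance: 4.6 kcal/mol, 0.5 kcal/mol from its barrier at ωB97M-V/def2-TZVP; the allowance is the longer of the span's two sides, so a step beyond the span's nearer end can still lie within the allowance; without the median added the miss is 1.0 kcal/mol; this step is itself among the 103 steps counted.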